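Which groups sit on the reacting atoms of `N#C[C:9]#[N+:3][O-:5].C[C:7]1=[CH:4]CCC1=O>>C[C@@:7]12C(=O)CC[C@@H:4]1[C:9](C#N)=[N:3][O:5]2`, and which bonds change between those atoms?

The step drawn here, read from left to right, is a 1,3-dipolar cycloaddition of a nitrile oxide to an alkene.

In `N#C[C:9]#[N+:3][O-:5]`, C9 carries a cyano group and is triply bonded to N3, which holds a formal positive charge; N3 is bonded to O5, which holds a formal negative charge. In `C[C:7]1=[CH:4]CCC1=O`, a five-membered ring ketone, the double bond joins C7 and C4. C7 carries a methyl group and is bonded to the carbonyl carbon; C4 carries one hydrogen and is bonded to a ring methylene group. Two bonds form: C9-C4 is one new bond and O5-C7 is the other. C9-N3 drops to a double bond, and C4-C7 drops to a single bond. The formal charges on N3 and O5 are absent in `C[C@:7]12[O:5][N:3]=[C:9](C#N)[C@H:4]1CCC2=O`, where C4, C7, O5, N3 and C9 make up a new five-membered ring that shares C4-C7 with the ring of the ketone. C7 and C4 are both stereocentres as drawn.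

A solvent model enters by single points alone, on the geometries optimised in the gas phase; one level serves throughout, B3LYP-D3(BJ)/def2-SVP, and the energies are electronic; every barrier is taken from the separated molecules. This step has a barrier of 9.7 kcal/mol in the gas phase and one of 9.8 kcal/mol in a conductor-like polarizable continuum model of toluene; the shift with the change of medium is +0.1 kcal/mol. Across the 1,540 steps counted in this class, the same change of medium shifts the barrier by +0.9 kcal/mol in the median, and by +0.5 kcal/mol to +1.5 kcal/mol in eight of ten; this step, itself counted, lies below that span. As for a further step of this class, the barrier in the conductor-like model of toluene is estimated as the one in the gas phase plus 0.9 kcal/mol, plus or minus 0.6 kcal/mol (so far does the span reach from its median); the margin is on the shift alone, not on how true the continuum model is; with 0.6 kcal/mol of margin on 0.9 kcal/mol, eight cases of ten share the sign of the shift, while its size runs from +0.5 kcal/mol to +1.5 kcal/mol. With this step's own numbers the rule reads 9.7 kcal/mol plus 0.9 kcal/mol, or 10.6 kcal/mol, and the calculation in the conductor-like model of toluene has 9.8 kcal/mol; the gap, 0.8 kcal/mol, lies outside the margin; without the 0.9 kcal/mol of the rule the gap is 0.1 kcal/mol, the smaller of the two: here the 0.9 kcal/mol takes the estimate further off.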